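`C[N+:10](=[CH2:4])[C-:8](c1ccncc1)[CH:6]=[C:2](C)[CH3:7]`

At the reactant end of the path lies a molecule with a formal positive charge on N10 and a formal negative charge on C8, neutral overall. The reaction as drawn is `C[N+:10](=[CH2:4])[C-:8](c1ccncc1)[CH:6]=[C:2](C)[CH3:7]>>C[N:10]([CH3:4])/[C:8](c1ccncc1)=[CH:6]\[C:2](C)=[CH2:7]`. N10 carries a methyl group, a double bond to the methylene carbon C4 and a single bond to C8. C8 bears a pyridine ring and is joined to C6, and C6 is double-bonded to C2. C2 carries two methyl groups, and one of them, C7, holds the hydrogen H7. The step drawn here, read from left to right, is a [1,6] shift of hydrogen from a methyl group, cis to the dipole on the far carbon of the vinyl group, to the methylene end of a vinyl azomethine ylide, giving an N-methyl-1-aminodiene. The chain from C7 to C4 runs through C2, C6, C8 and N10, six atoms counted with both ends.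

Throughout, the bond orders are of Wiberg's kind, in the IAO basis. As drawn, H7-C4 forms and H7-C7 breaks. C7-C2 rises to a double bond, C2-C6 drops to a single bond, C6-C8 rises to a double bond and N10-C4 drops to a single bond. On the right-hand side, C4 has become a methyl group, so N10 bears two methyl groups and a bond to C8 and holds no formal charge. C8 keeps the pyridine ring and holds no formal charge either, and C2 keeps one methyl group and ends in the methylene carbon C7.

From here on, what follows is electronic energy at B3LYP-D3(BJ)/def2-SVP in the gas phase, with each barrier counted from the minimum at the reactant end of the path, wherever nothing else is named. The atoms to watch along the path are H7, C7 and C4, the three that the drawn shift involves. 3% into the stretch of the path in which the bonds change, the electronic energy at B3LYP-D3(BJ)/def2-SVP in the gas phase stands at 1.5 kcal/mol above the minimum at the reactant end of the path; H7-C4 is 1.97 Å long (bond order 0.08), H7-C7 is 1.13 Å long (0.86).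

Where does the transition state lie on the way of H7 from C7 to C4? The transition state lies at 44% of the stretch of the path in which the bonds change. How high is the climb to that saddle point? The climb comes out as a 5.1 kcal/mol barrier in electronic energy above the minimum at the reactant end of the path at B3LYP-D3(BJ)/def2-SVP in the gas phase. Beside it stands a 7.7 kcal/mol barrier in electronic energy above the minimum at the reactant end of the path at ωB97M-V/def2-TZVP//B3LYP-D3(BJ)/def2-SVP in the gas phase. How much of the change in bond order at H7-C4 and H7-C7 is made at the transition state? The two forming and breaking bonds have made 38% of their change in bond order at the transition state, on average: by that measure (under 40% early, over 60% late) it is early; where it lies on the way, in per cent of the stretch, is another measure. Along the path the bonds change in one stage.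

Beyond the transition state, attention returns to H7-C4 and H7-C7. 95% into the stretch of the path in which the bonds change, the electronic energy at B3LYP-D3(BJ)/def2-SVP in the gas phase stands at 13.1 kcal/mol below the minimum at the reactant end of the path; H7-C4 is 1.11 Å long (bond order 0.88), H7-C7 is 1.92 Å long (0.06). At 95% of that stretch the path is not yet at its end: the energy there lies 7.0 kcal/mol above the minimum at the product end of the path. The step has a reaction energy that comes to -20.1 kcal/mol in electronic energy between the minima at the two ends of the path at B3LYP-D3(BJ)/def2-SVP in the gas phase.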